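The bonds to make and break, read off `C[C:6](=[C:3]=[NH:5])[C:2](C)(O)[CH:1]=O>>[H]/[N:5]=[C:3]([CH:1]=O)/[C:6](C)=[C:2](/C)O`: C3-C1 forms and C2-C1 breaks. I check the skeleton. C1 is the formyl carbon, and it is bonded to C2 in the reactant. C2 also carries a methyl group and a hydroxyl group. C6 joins C2 to C3, and C3 ends in the nitrogen N5. So the formyl group has to travel from C2 to C3. C2-C6 rises to a double bond. C3-C6 drops to a single bond. At the saddle point four of the five labelled atoms form a ring, and outside it lies C3-N5, which is drawn double on both sides and changes only in its computed order.

The calculation optimised the saddle point and the minima on both sides at B3LYP-D3(BJ)/def2-SVP. Every other level here is a single point on those geometries. What does each other level do to the barrier? How high is the barrier at each level? And what is the reaction energy at each one?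

I fix my terms now. Energies are given in electronic energy at B3LYP-D3(BJ)/def2-SVP in the gas phase, unless something else is named, and a barrier is counted from the minimum at the reactant end of the path. I take the shifts in order of their names. I start with the level that keeps the same basis set, and going from B3LYP-D3(BJ)/def2-SVP to B3LYP/def2-SVP//B3LYP-D3(BJ)/def2-SVP, in electronic energy in the gas phase, moves the barrier, counted from the minimum at the reactant end of the path, by 0.3 kcal/mol, which counts as about the same. Next I swap both functional and basis set, and going from B3LYP-D3(BJ)/def2-SVP to M06-2X/def2-TZVP//B3LYP-D3(BJ)/def2-SVP, in electronic energy in the gas phase, raises the barrier, counted from the minimum at the reactant end of the path, by 1.8 kcal/mol. The third level keeps that basis set with another functional, and going from B3LYP-D3(BJ)/def2-SVP to ωB97M-V/def2-TZVP//B3LYP-D3(BJ)/def2-SVP, in electronic energy in the gas phase, raises the barrier, counted from the minimum at the reactant end of the path, by 2.4 kcal/mol.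

The shifts are settled. I commit to the heights now, in the same order of levels, with the geometry's own level at the head. On the geometries optimised at B3LYP-D3(BJ)/def2-SVP, the saddle point's and those of the minima on both sides, the barrier in electronic energy above the minimum at the reactant end of the path in the gas phase comes to 53.1 kcal/mol at B3LYP-D3(BJ)/def2-SVP, 52.8 kcal/mol at B3LYP/def2-SVP, 54.9 kcal/mol at M06-2X/def2-TZVP and 55.5 kcal/mol at ωB97M-V/def2-TZVP.

Now the two ends of the path. The product has the formyl group on C3, and C2 carries its hydroxyl group on the new double bond to C6. I begin with a -25.0 kcal/mol reaction energy in electronic energy between the minima at the two ends of the path at B3LYP-D3(BJ)/def2-SVP in the gas phase. Next stands a -25.3 kcal/mol reaction energy in electronic energy between the minima at the two ends of the path at B3LYP/def2-SVP//B3LYP-D3(BJ)/def2-SVP in the gas phase. Then comes a -17.0 kcal/mol reaction energy in electronic energy between the minima at the two ends of the path at M06-2X/def2-TZVP//B3LYP-D3(BJ)/def2-SVP in the gas phase. The fourth figure is a -18.0 kcal/mol reaction energy in electronic energy between the minima at the two ends of the path at ωB97M-V/def2-TZVP//B3LYP-D3(BJ)/def2-SVP in the gas phase.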